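Which of the four computed ways of joining `C=C/C=C/C` to `O=Cc1ccccc1Cl` has the lowest barrier, and does the reaction energy go with it?

Start from the labelled molecules. `C/[CH:6]=[CH:5]/[CH:7]=[CH2:3]` has two carbon-carbon double bonds, C5-C6 and C3-C7, with a methyl group on C6 and a methylene end at C3. `Clc1ccccc1[CH:1]=[O:4]` has the carbon-oxygen double bond C1-O4, and C1 bears the chlorinated benzene ring.

These two molecules can meet in two orientations. In the pair named meta, drawn as `C/[CH:6]=[CH:5]/[CH:7]=[CH2:3].Clc1ccccc1[CH:1]=[O:4]>>C[C@@H:6]1[CH:5]=[CH:7][CH2:3][C@@H:1](c2ccccc2Cl)[O:4]1`, C3-C1 forms and C6-O4 forms; the methyl group and the benzene ring then stand on the two ring carbons flanking O4. In the pair named ortho, drawn as `C/[CH:6]=[CH:5]/[CH:7]=[CH2:3].Clc1ccccc1[CH:1]=[O:4]>>C[C@H:6]1[CH:5]=[CH:7][CH2:3][O:4][C@@H:1]1c1ccccc1Cl`, C6-C1 forms and C3-O4 forms; the methyl group and the benzene ring then stand on neighbouring ring carbons, C6 and C1. Either way, C7-C5 rises to a double bond, C3-C7 drops to a single bond, C5-C6 drops to a single bond and C1-O4 drops to a single bond, and a six-membered ring results.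

Each orientation splits again by name into exo and endo, and the reacting atoms form a ring of six atoms at every transition state. The meta products are `C[C@@H]1C=CC[C@@H](c2ccccc2Cl)O1` (exo) and `C[C@@H]1C=CC[C@H](c2ccccc2Cl)O1` (endo); the ortho products are `C[C@H]1C=CCO[C@@H]1c1ccccc1Cl` (exo) and `C[C@@H]1C=CCO[C@@H]1c1ccccc1Cl` (endo). Two questions stand open: how far have the new bonds come at each transition state, and what barrier does each path have?

For the progress of a bond, by bond order is meant the Wiberg bond order in the IAO basis, at B3LYP-D3(BJ)/def2-SVP. On the exo meta path the optimised saddle point has C3-C1 at 2.09 Å and C6-O4 at 1.99 Å at the transition state of the exo meta path, with a synchronicity of 0.92 at the transition state of the exo meta path. The two forming bonds have made 43% of their change in bond order on average at the transition state of the exo meta path. The endo meta path comes to C3-C1 at 2.05 Å and C6-O4 at 2.00 Å at the transition state of the endo meta path, with a synchronicity of 0.91 at the transition state of the endo meta path. The two forming bonds have made 44% of their change in bond order on average at the transition state of the endo meta path.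

Turning to the ortho pair, the exo ortho path has C6-C1 at 2.17 Å and C3-O4 at 1.90 Å at the transition state of the exo ortho path, with a synchronicity of 0.95 at the transition state of the exo ortho path. The two forming bonds have made 44% of their change in bond order on average at the transition state of the exo ortho path, and at the transition state of the exo ortho path, C3-O4 and C6-C1 are about equally far along. The endo ortho path has C6-C1 at 2.17 Å and C3-O4 at 1.90 Å at the transition state of the endo ortho path, with a synchronicity of 0.95 at the transition state of the endo ortho path. The two forming bonds have made 44% of their change in bond order on average at the transition state of the endo ortho path, and at the transition state of the endo ortho path, C3-O4 and C6-C1 are about equally far along. As to position on the path, the transition state is central in all four paths.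

Now the barriers. Unless something else is named, an energy here is an electronic energy at ωB97M-V/def2-TZVP on geometries from B3LYP-D3(BJ)/def2-SVP in the gas phase and a barrier is counted from the separated molecules. For the four paths, in rising order of the barrier in electronic energy above the separated molecules at ωB97M-V/def2-TZVP//B3LYP-D3(BJ)/def2-SVP in the gas phase: the endo meta path, 19.9 kcal/mol; the exo meta path, 22.0 kcal/mol; the endo ortho path, 25.2 kcal/mol; the exo ortho path, 26.7 kcal/mol. Within the meta pair, the endo meta path is favoured over the exo meta path, of the paths computed. Between these two, the barrier in electronic energy above the separated molecules at ωB97M-V/def2-TZVP//B3LYP-D3(BJ)/def2-SVP in the gas phase of the endo meta path lies 2.1 kcal/mol below that of the exo meta path. Comparing the two endo paths, the barrier in electronic energy above the separated molecules at ωB97M-V/def2-TZVP//B3LYP-D3(BJ)/def2-SVP in the gas phase of the endo meta path lies 5.3 kcal/mol below that of the endo ortho path. The four paths cover a range of 6.8 kcal/mol between the lowest and the highest value of the barrier in electronic energy above the separated molecules at ωB97M-V/def2-TZVP//B3LYP-D3(BJ)/def2-SVP in the gas phase in the series.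

With the barriers in place, the reaction energies come next. For the four rings drawn above, in rising order of the reaction energy in electronic energy between the separate, relaxed molecules of the two sides at ωB97M-V/def2-TZVP//B3LYP-D3(BJ)/def2-SVP in the gas phase: the endo meta path, -27.8 kcal/mol, and the exo meta path, -26.8 kcal/mol, about the same; the endo ortho path, -25.3 kcal/mol, and the exo ortho path, -24.7 kcal/mol, about the same. Does the reaction energy go along with the barrier here?

Among the four paths, in every pair that differs in both, the lower barrier in electronic energy above the separated molecules at ωB97M-V/def2-TZVP//B3LYP-D3(BJ)/def2-SVP in the gas phase goes with the lower reaction energy between the separate, relaxed molecules of the two sides; in two further pairs the barrier differs though the reaction energy does not.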